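The bonds to be made and broken are read from the labelled reaction: `C[C:5](=[O:2])[C:7](C1CCC1)=[C:6]=[O:8].[CH2:10]=[O:9]>>C[C:5]1=[C:7](C2CCC2)[C:6](=[O:8])[O:9][CH2:10][O:2]1`. The step drawn here, read from left to right, is a [4+2] cycloaddition of an alpha-oxoketene with a carbonyl compound to a 1,3-dioxin-4-one. Two new bonds are needed, O2-C10 and C6-O9. The left side holds two molecules. One of them, `C[C:5](=[O:2])[C:7](=[C:6]=[O:8])C1CCC1`, has an acetyl group and a cyclobutyl group on C7, which bears no hydrogen. C7 is doubly bonded to C6, and C6 is doubly bonded to O8. Within the acetyl group, C5 bears a methyl group and is doubly bonded to O2. The other molecule, `[CH2:10]=[O:9]`, is formaldehyde, with two hydrogens on C10 and a double bond from C10 to O9. The right side holds one molecule, `C[C:5]1=[C:7](C2CCC2)[C:6](=[O:8])[O:9][CH2:10][O:2]1`, which contains a six-membered ring. Its ring atoms, in sequence, are C5, C7, C6, O9, C10 and O2. No atom leaves its partner outright: O2-C5 drops to a single bond, C7-C6 drops to a single bond and C10-O9 drops to a single bond, while C5-C7 rises to a double bond. On the product side, C10 is a methylene carbon between O2 and O9, and C6 is a carbonyl carbon bearing O9. The two levels differ in how the energy is computed, not in the structures: the geometries are those of B3LYP-D3(BJ)/def2-SVP; electronic energies in the gas phase are used throughout; reaction energies are differences between the separate, relaxed molecules of the two sides. This step's reaction energy reads -36.5 kcal/mol at B3LYP-D3(BJ)/def2-SVP and -29.2 kcal/mol at B3LYP-D3(BJ)/def2-TZVP; that is a shift of +7.3 kcal/mol. Over 473 counted steps of this class, the shift has its median at +7.6 kcal/mol; +6.4 kcal/mol to +9.2 kcal/mol holds eight of ten; this step, one of those counted, lies inside that span. For a further step of this class, the reaction energy at B3LYP-D3(BJ)/def2-TZVP is estimated as the one at B3LYP-D3(BJ)/def2-SVP plus 7.6 kcal/mol, usually to within 1.6 kcal/mol, that span's farthest reach from its median; the margin tells how well the one level can stand in for the other in this class, not how accurate either is. Worked on this step, -36.5 kcal/mol plus 7.6 kcal/mol makes -28.9 kcal/mol, where B3LYP-D3(BJ)/def2-TZVP gives -29.2 kcal/mol, 0.3 kcal/mol away, inside the margin.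

How often such an estimate holds was counted on some computed cases of the class; for further cases it may hold less often.

With the geometries unchanged, a better level, ωB97M-V/def2-TZVP, gives this step a reaction energy of -35.5 kcal/mol.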